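The ring of atoms in which the bonds change belongs to the step `F/[CH:1]=[CH:6]/[CH:7]=[CH2:4].FC(F)(F)c1cccc([CH:8]=[O:9])c1>>FC(F)(F)c1cccc([C@@H:8]2[CH2:4][CH:7]=[CH:6][C@@H:1](F)[O:9]2)c1`, and at the saddle point it counts six atoms: C1, C6, C7, C4, C8 and O9. The transition state is exo. The step drawn here, read from left to right, is a hetero-Diels-Alder reaction of a diene with a heterodienophile. On the left, fluorine sits on C1 at one end of the diene and C4 is the methylene end, while C8 is the aldehyde carbon that carries the aryl ring with its trifluoromethyl group. Two bonds form, C4-C8 and C1-O9. C8-O9 drops to a single bond, C4-C7 and C6-C1 each drop to a single bond, and C7-C6 rises to a double bond. In the product, C1 keeps the fluorine, C8 keeps the aryl ring, and O9 joins these two carbons within the new ring.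

How high is the barrier of this step, and what reaction energy goes with it? How far do these numbers differ from one level of theory to another? The discussion concerns this one saddle point and the minima on its two sides, all optimised at B3LYP-D3(BJ)/def2-SVP. Every other level named here is a single point on those geometries. Unless something else is named, an energy here is an electronic energy at B3LYP-D3(BJ)/def2-SVP in the gas phase and a barrier is counted from the separated molecules. The calculation gives a barrier of 18.1 kcal/mol at B3LYP-D3(BJ)/def2-SVP in the gas phase, in electronic energy, above the separated molecules. For the step as a whole it yields a -30.7 kcal/mol reaction energy at B3LYP-D3(BJ)/def2-SVP in the gas phase, in electronic energy, between the separate, relaxed molecules of the two sides.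

The first single-point level is M06-2X/6-31G(d). Its result for the saddle point is a barrier of 19.3 kcal/mol at M06-2X/6-31G(d)//B3LYP-D3(BJ)/def2-SVP in the gas phase, in electronic energy, above the separated molecules. Across the whole step, the computed value is a -38.0 kcal/mol reaction energy at M06-2X/6-31G(d)//B3LYP-D3(BJ)/def2-SVP in the gas phase, in electronic energy, between the separate, relaxed molecules of the two sides. In electronic energy in the gas phase, the change from B3LYP-D3(BJ)/def2-SVP to M06-2X/6-31G(d)//B3LYP-D3(BJ)/def2-SVP raises the barrier, counted from the separated molecules, by 1.2 kcal/mol.

The next two levels share a functional and differ in basis set. The first of the pair yields a barrier of 15.9 kcal/mol at PBE0-D3(BJ)/def2-SVP//B3LYP-D3(BJ)/def2-SVP in the gas phase, in electronic energy, above the separated molecules. Its value for the whole step is a -39.4 kcal/mol reaction energy at PBE0-D3(BJ)/def2-SVP//B3LYP-D3(BJ)/def2-SVP in the gas phase, in electronic energy, between the separate, relaxed molecules of the two sides. In electronic energy in the gas phase, the change from B3LYP-D3(BJ)/def2-SVP to PBE0-D3(BJ)/def2-SVP//B3LYP-D3(BJ)/def2-SVP lowers the barrier, counted from the separated molecules, by 2.2 kcal/mol. With the second basis set, the computed saddle point stands at a barrier of 18.3 kcal/mol at PBE0-D3(BJ)/def2-TZVP//B3LYP-D3(BJ)/def2-SVP in the gas phase, in electronic energy, above the separated molecules. The step as a whole comes to a -34.8 kcal/mol reaction energy at PBE0-D3(BJ)/def2-TZVP//B3LYP-D3(BJ)/def2-SVP in the gas phase, in electronic energy, between the separate, relaxed molecules of the two sides. In electronic energy in the gas phase, the change from B3LYP-D3(BJ)/def2-SVP to PBE0-D3(BJ)/def2-TZVP//B3LYP-D3(BJ)/def2-SVP moves the barrier, counted from the separated molecules, by 0.2 kcal/mol: the two values count as about the same.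

The last pair has the same two basis sets under a third functional. The calculation there arrives at a barrier of 21.5 kcal/mol at ωB97X-D/def2-SVP//B3LYP-D3(BJ)/def2-SVP in the gas phase, in electronic energy, above the separated molecules. Over the whole step, it arrives at a -37.1 kcal/mol reaction energy at ωB97X-D/def2-SVP//B3LYP-D3(BJ)/def2-SVP in the gas phase, in electronic energy, between the separate, relaxed molecules of the two sides. In electronic energy in the gas phase, the change from B3LYP-D3(BJ)/def2-SVP to ωB97X-D/def2-SVP//B3LYP-D3(BJ)/def2-SVP raises the barrier, counted from the separated molecules, by 3.4 kcal/mol. The final level yields a barrier of 24.7 kcal/mol at ωB97X-D/def2-TZVP//B3LYP-D3(BJ)/def2-SVP in the gas phase, in electronic energy, above the separated molecules. Its whole-step value is a -31.1 kcal/mol reaction energy at ωB97X-D/def2-TZVP//B3LYP-D3(BJ)/def2-SVP in the gas phase, in electronic energy, between the separate, relaxed molecules of the two sides. In electronic energy in the gas phase, the change from B3LYP-D3(BJ)/def2-SVP to ωB97X-D/def2-TZVP//B3LYP-D3(BJ)/def2-SVP raises the barrier, counted from the separated molecules, by 6.6 kcal/mol.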